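Follow the step `C/[C:8](=[N:1]\c1cccc(F)c1)[O:4][c:7]1ccccc1>>C[C:8]([N:1](c1cccc(F)c1)[c:7]1ccccc1)=[O:4]` along its path, and state where its transition state lies and how high its barrier stands.

C7-N1 forms and C7-O4 breaks: these are the bonds that have to be made and broken. As drawn, from left to right, this step is a Chapman rearrangement. In the reactant `C/[C:8](=[N:1]\c1cccc(F)c1)[O:4][c:7]1ccccc1`, C7 is a ring carbon of an unsubstituted phenyl ring and is joined to O4. O4 is joined to C8, which also carries a methyl group and stands in a double bond to N1. N1 carries the other aromatic ring, a phenyl ring with a fluorine atom in the meta position. In the product `C[C:8](=[O:4])[N:1]([c:7]1ccccc1)c1cccc(F)c1`, C7 is joined to N1, which has three carbon neighbours: C7, C8 and a ring carbon of the fluorinated ring. The methyl group stays on C8 and the fluorinated ring stays on N1. The same two aromatic rings stand on both sides, and no ring is opened or closed. No atom carries a formal charge on either side. C8 stays joined to both O4 and N1, and in the drawing O4-C8 rises to a double bond and C8-N1 drops to a single bond. C7 has to pass from O4 to N1, two atoms that both stand on C8.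

Two conventions apply from here on. Barriers are counted from the minimum at the reactant end of the path; unless something else is named they are given in electronic energy, in the gas phase, at B3LYP-D3(BJ)/def2-SVP. Bond orders are Wiberg bond orders in the IAO basis.

Start with the distances from C7 to N1 and to O4 on the climb. 23% into the stretch of the path in which the bonds change, the electronic energy at B3LYP-D3(BJ)/def2-SVP in the gas phase stands at 33.6 kcal/mol above the minimum at the reactant end of the path; C7-N1 is 2.04 Å long (bond order 0.20), C7-O4 is 1.56 Å long (0.80).

Where does the transition state lie? The transition state lies at 44% of the stretch of the path in which the bonds change. How far have the bond changes come there? Judged by how far the bond changes have come, the transition state is central. How high does the energy stand at that point? The calculation gives a barrier in electronic energy above the minimum at the reactant end of the path at B3LYP-D3(BJ)/def2-SVP in the gas phase that comes to 42.1 kcal/mol. Beside it stands a barrier in electronic energy above the minimum at the reactant end of the path at ωB97M-V/def2-TZVP//B3LYP-D3(BJ)/def2-SVP in the gas phase that comes to 43.7 kcal/mol. The path runs in one stage.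

Now return to C7 and its two partners, N1 and O4, at the close of the stretch in which these bonds change. 100% into the stretch of the path in which the bonds change, the electronic energy at B3LYP-D3(BJ)/def2-SVP in the gas phase stands at 2.2 kcal/mol above the minimum at the reactant end of the path; C7-N1 is 1.50 Å long (bond order 0.94), C7-O4 is 2.32 Å long (0.03). At 100% of that stretch the path is not yet at its end: the energy there lies 17.4 kcal/mol above the minimum at the product end of the path. The step comes with a -15.2 kcal/mol reaction energy in electronic energy between the minima at the two ends of the path at B3LYP-D3(BJ)/def2-SVP in the gas phase.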